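`CC[C@@:8]1(c2ccc(Cl)cc2)[CH2:6][C:7](=O)[O:3]1`

An ethyl group and a para-chlorophenyl group sit on C8, which is also bonded to O3 and to the methylene carbon C6. C7 is a carbonyl carbon, joined to C6 and to O3. The drawn reactant `CC[C@@]1(c2ccc(Cl)cc2)CC(=O)O1` therefore holds a four-membered ring. Read from the drawn structures, the step runs as `CC[C@@:8]1(c2ccc(Cl)cc2)[CH2:6][C:7](=O)[O:3]1>>CC[C:8](c1ccc(Cl)cc1)=[CH2:6].O=[C:7]=[O:3]`. As drawn, from left to right, this step is a loss of carbon dioxide from a beta-lactone ([2+2] cycloreversion to an alkene). C6-C7 and C8-O3 break, while C6-C8 rises to a double bond and O3-C7 rises to a double bond.

The forecaster reasoned that the ethyl and aryl groups on C8 would stabilise positive charge developing there. It expected the aryl group to lower the barrier noticeably, and it thought the chlorine should offset this only slightly. The forecaster still judged that two single bonds would have to break with only partial repayment from the forming double bonds. For the overall step, the forecaster thought that the two strong double bonds of carbon dioxide would more than pay for the lost single bonds. It expected the loss of the four-membered ring and the conjugation of the new alkene with the aryl ring to add to this, so the step should run clearly downhill.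

For what follows, barriers are counted from the reactant at its lowest located minimum; unless something else is named they are given in electronic energy, in the gas phase, at ωB97M-V/def2-TZVP//B3LYP-D3(BJ)/def2-SVP. For the saddle point between these structures, the calculation finds a barrier of 38.5 kcal/mol in electronic energy above the reactant at its lowest located minimum at ωB97M-V/def2-TZVP//B3LYP-D3(BJ)/def2-SVP in the gas phase. The blind forecast of 32.0 kcal/mol for the barrier in electronic energy above the reactant at its lowest located minimum at ωB97M-V/def2-TZVP//B3LYP-D3(BJ)/def2-SVP in the gas phase came out 6.5 kcal/mol too low.

This electronic figure is only the first of several kinds of energy. Zero-point energy is the vibrational energy that every structure keeps even in its lowest vibrational state. With this term included, the barrier becomes a barrier of 36.6 kcal/mol in electronic energy with zero-point energy above the reactant at its lowest located minimum at ωB97M-V/def2-TZVP//B3LYP-D3(BJ)/def2-SVP in the gas phase. Enthalpy comes next, with a barrier of 36.9 kcal/mol in enthalpy above the reactant at its lowest located minimum at ωB97M-V/def2-TZVP//B3LYP-D3(BJ)/def2-SVP in the gas phase. The harmonic treatment of free energy brings a barrier of 36.0 kcal/mol in free energy (harmonic, 1 atm) above the reactant at its lowest located minimum at ωB97M-V/def2-TZVP//B3LYP-D3(BJ)/def2-SVP in the gas phase. Treating the low modes after Grimme yields a barrier of 36.2 kcal/mol in free energy (low modes after Grimme, 1 atm) above the reactant at its lowest located minimum at ωB97M-V/def2-TZVP//B3LYP-D3(BJ)/def2-SVP in the gas phase. For the other standard state, the two treatments give a barrier of 36.0 kcal/mol in free energy (harmonic, 1 M) above the reactant at its lowest located minimum at ωB97M-V/def2-TZVP//B3LYP-D3(BJ)/def2-SVP in the gas phase and a barrier of 36.2 kcal/mol in free energy (low modes after Grimme, 1 M) above the reactant at its lowest located minimum at ωB97M-V/def2-TZVP//B3LYP-D3(BJ)/def2-SVP in the gas phase.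

The kind of energy is one variable, and the level of theory is another. On the geometries optimised at B3LYP-D3(BJ)/def2-SVP, the saddle point's and those of the minima on both sides, the barrier in electronic energy above the reactant at its lowest located minimum in the gas phase comes to 31.6 kcal/mol at B3LYP-D3(BJ)/def2-SVP, 30.8 kcal/mol at B3LYP-D3(BJ)/6-31G(d), 38.4 kcal/mol at M06-2X/def2-TZVP and 38.5 kcal/mol at ωB97M-V/def2-TZVP. Going from B3LYP-D3(BJ)/def2-SVP to B3LYP-D3(BJ)/6-31G(d)//B3LYP-D3(BJ)/def2-SVP, in electronic energy in the gas phase, moves the barrier, counted from the reactant at its lowest located minimum, by 0.8 kcal/mol, which counts as about the same. In the same comparison, going from B3LYP-D3(BJ)/def2-SVP to M06-2X/def2-TZVP//B3LYP-D3(BJ)/def2-SVP, in electronic energy in the gas phase, raises the barrier, counted from the reactant at its lowest located minimum, by 6.9 kcal/mol.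

The remaining question is where the step leads. The path closes with a reaction energy in electronic energy between the minima at the two ends of the path at ωB97M-V/def2-TZVP//B3LYP-D3(BJ)/def2-SVP in the gas phase that comes to -13.5 kcal/mol. The same ends carry a reaction energy in electronic energy between the minima at the two ends of the path at B3LYP-D3(BJ)/def2-SVP in the gas phase that comes to -16.9 kcal/mol. The separated molecules have a reaction energy in electronic energy between the separate, relaxed molecules of the two sides at ωB97M-V/def2-TZVP//B3LYP-D3(BJ)/def2-SVP in the gas phase that comes to -6.2 kcal/mol. The blind forecast of -17.0 kcal/mol for the reaction energy in electronic energy between the separate, relaxed molecules of the two sides at ωB97M-V/def2-TZVP//B3LYP-D3(BJ)/def2-SVP in the gas phase came out 10.8 kcal/mol too low.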